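Start with the bonds: in `[CH:1]#[N+:3][CH2-:4].C[N:2]=[CH2:8]>>C[N:2]1[CH2:4][N:3]=[CH:1][CH2:8]1` you have to make C1-C8 and C4-N2. What has to break? Nothing has to break, but C8-N2 drops to a single bond. Now look at what each molecule brings. In `[CH:1]#[N+:3][CH2-:4]`, C1 is triple-bonded to N3 and N3 is bonded to C4; N3 carries the formal positive charge and C4 the formal negative one. In `C[N:2]=[CH2:8]`, N2 bears the methyl group and is double-bonded to C8. Count the atoms round the product `C[N:2]1[CH2:4][N:3]=[CH:1][CH2:8]1`: N2, C4, N3, C1 and C8, a ring of five, with a double bond between N3 and C1.

As drawn, from left to right, this step is a 1,3-dipolar cycloaddition of a nitrile ylide to an imine.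

Where do the structures come from? The saddle point and the minima on both sides were optimised at B3LYP-D3(BJ)/def2-SVP, and the other two levels you will meet today are single points on those same structures. That leaves you with two open questions. How high is the barrier for this step, and how far does its number differ from one level to another? The level is B3LYP-D3(BJ)/def2-SVP in the gas phase and the energies are given in electronic energy, unless something else is named; a barrier is counted from the separated molecules.

Begin with the level that supplied the structures: the step has a barrier in electronic energy above the separated molecules at B3LYP-D3(BJ)/def2-SVP in the gas phase that comes to 4.0 kcal/mol. Now keep the structures and change the level. The first single point yields a barrier in electronic energy above the separated molecules at B3LYP/6-31G(d)//B3LYP-D3(BJ)/def2-SVP in the gas phase that comes to 8.0 kcal/mol. The second single point yields a barrier in electronic energy above the separated molecules at ωB97M-V/def2-TZVP//B3LYP-D3(BJ)/def2-SVP in the gas phase that comes to 6.1 kcal/mol.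

And what about the two ends of the step, the reactants on the left and the ring on the right? Take the same three levels in the same order. The calculation has a -62.7 kcal/mol reaction energy in electronic energy between the separate, relaxed molecules of the two sides at B3LYP-D3(BJ)/def2-SVP in the gas phase. Next comes a -59.7 kcal/mol reaction energy in electronic energy between the separate, relaxed molecules of the two sides at B3LYP/6-31G(d)//B3LYP-D3(BJ)/def2-SVP in the gas phase. The list closes with a -67.6 kcal/mol reaction energy in electronic energy between the separate, relaxed molecules of the two sides at ωB97M-V/def2-TZVP//B3LYP-D3(BJ)/def2-SVP in the gas phase.

Back to the barrier, then. How large is the gap between each single point and the level of the structures? Set against B3LYP-D3(BJ)/def2-SVP, B3LYP/6-31G(d)//B3LYP-D3(BJ)/def2-SVP raises the barrier, counted from the separated molecules, by 4.0 kcal/mol, both in electronic energy in the gas phase. Your last comparison is the remaining level: set against B3LYP-D3(BJ)/def2-SVP, ωB97M-V/def2-TZVP//B3LYP-D3(BJ)/def2-SVP raises the barrier, counted from the separated molecules, by 2.1 kcal/mol, both in electronic energy in the gas phase.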